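Which bonds have to be made and broken, and between which labelled atoms, in `c1ccc([N+:9](=[CH2:4])[O-:7])cc1.FC(F)(F)[C:2]#[C:6]C(F)(F)F>>FC(F)(F)[C:2]1=[C:6](C(F)(F)F)[O:7][N:9](c2ccccc2)[CH2:4]1`?

As drawn, from left to right, this step is a 1,3-dipolar cycloaddition of a nitrone to an alkyne.

Two bonds have to be made: C4-C2 forms, and O7-C6 forms. As drawn, no atom is parted from a neighbour. What is given up lies in the multiple bonds: C4-N9 drops to a single bond, and C2-C6 drops to a double bond.

Now look at each molecule on the left. The nitrone is a chain of three atoms, C4, N9 and O7. C4 is a methylene end with two hydrogens. N9 carries the phenyl ring and the formal positive charge, and O7, attached to N9 alone, carries the formal negative charge. In the alkyne, C2 and C6 are the two carbons of the triple bond, and each bears one trifluoromethyl group. Apart from their labels, these two carbons are alike as drawn, and the two ends of the alkyne are the same.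

On the right stands a single neutral molecule with a five-membered ring, made up of C2, C6, O7, N9 and C4. Both formal charges of the nitrone are absent from it. C4 is now a ring methylene between N9 and C2. Oxygen O7 has two ring neighbours, N9 and C6, and N9 has three single bonds, one of them to the phenyl ring. The ring's double bond joins C2 and C6, the two carbons bearing the trifluoromethyl groups.

Both levels are run on one set of geometries, from B3LYP-D3(BJ)/def2-SVP; the energies are electronic, in the gas phase; a reaction energy is the difference between the separate, relaxed molecules of the two sides. This step's reaction energy reads -61.6 kcal/mol at B3LYP-D3(BJ)/def2-SVP and -52.2 kcal/mol at B3LYP-D3(BJ)/def2-TZVP: the reaction energy shifts by +9.4 kcal/mol. Over 416 counted steps of this class, the median shift is +7.6 kcal/mol, with eight of ten between +6.4 kcal/mol and +8.9 kcal/mol; this step, one of those counted, lies over that span. Given a further step of the class, the reaction energy at B3LYP-D3(BJ)/def2-TZVP is estimated as the one at B3LYP-D3(BJ)/def2-SVP plus 7.6 kcal/mol, usually to within 1.3 kcal/mol, as far as that span reaches from the median; what the margin covers is the shift's spread among the counted steps, not the error of either level. For this step the rule yields -61.6 kcal/mol plus 7.6 kcal/mol, that is -54.0 kcal/mol, where B3LYP-D3(BJ)/def2-TZVP gives -52.2 kcal/mol, 1.8 kcal/mol away, outside the margin.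

How often such an estimate holds was counted on some computed cases of the class; for further cases it may hold less often.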